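The groups on the reacting atoms can be read straight off the drawing: `CCOc1ccc(-[c:3]2[n:7][n:4][n:1](C)[n:2]2)cc1>>CCOc1ccc([C:3]#[N+:2][N-:1]C)cc1.[N:7]#[N:4]`. The step drawn here, read from left to right, is a loss of dinitrogen from a 2,5-disubstituted tetrazole to a nitrile imine.

The reactant has a five-membered ring of one carbon and four nitrogens. Going round it from C3, the atoms are N7, N4, N1 and N2, and then C3 again. C3 is the one ring carbon, and it carries a benzene ring with an ethoxy group in the para position. N1 carries a methyl group. N2, N4 and N7 carry no substituent and no hydrogen. The two substituted ring atoms, C3 and N1, therefore have N2 between them on one side of the ring, and N7 and N4 between them on the other. N1 has three neighbours as drawn: N2, N4 and the methyl carbon. The reactant is one neutral molecule with no formal charges as drawn.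

Two bonds break: C3-N7 and N1-N4. These two breaks take N7 and N4 out of the ring as one unit, with the two atoms still joined to each other. That unit leaves as the second product, `[N:7]#[N:4]`, and N4-N7 is a triple bond in that molecule. The atoms C3, N2 and N1 stay joined as an open chain in the first product, `CCOc1ccc([C:3]#[N+:2][N-:1]C)cc1`. What is new in it is a triple bond at C3-N2, a formal positive charge on N2 and a formal negative charge on N1, which keeps its methyl group. C3 keeps its ethoxyphenyl group, and that group is the same on both sides of the drawing.

Counted from the reactant at its lowest located minimum; in this class one molecule passes through the saddle point; all at B3LYP-D3(BJ)/def2-SVP in the gas phase, the geometries and harmonic frequencies too. Vibrations keep half a quantum each even at absolute zero: the zero-point energy; its change on the way to the saddle point goes into the barrier. This reaction's barrier: 43.9 kcal/mol in electronic energy, 40.2 kcal/mol with zero-point energy; the correction is -3.7 kcal/mol. In the 197 reactions counted for this class the median correction is -3.7 kcal/mol, four in five from -3.9 kcal/mol to -3.6 kcal/mol. Among these reactions a correction of -3.7 kcal/mol brought the electronic barrier to the one with zero-point energy, within a margin of 0.2 kcal/mol, in at least four cases in five. 43.9 kcal/mol less 3.7 kcal/mol leaves 40.2 kcal/mol; computed: 40.2 kcal/mol; the gap, 0.0 kcal/mol, lies inside the margin.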